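`COC(=O)C[N+:8](=[CH2:1])[O-:2].C[C:9]([N+](=O)[O-])=[CH2:6]`

The bonds change within a ring of five atoms: C1, N8 and O2 of one reactant, C6 and C9 of the other. The three-atom unit belongs to `COC(=O)C[N+:8](=[CH2:1])[O-:2]`. In it the methylene carbon C1 is drawn with a double bond to N8, N8 bears a formal positive charge and O2 a formal negative one, and N8 also holds the methylene group that leads to the methyl ester. The two-atom unit belongs to `C[C:9]([N+](=O)[O-])=[CH2:6]`. Here C9 bears a methyl group and a nitro group, and C6 is the unsubstituted methylene end of the double bond. The product is `COC(=O)C[N:8]1[CH2:1][C@:9](C)([N+](=O)[O-])[CH2:6][O:2]1`, a saturated ring holding one nitrogen and one oxygen next to each other, with the methyl and nitro groups on the same ring carbon.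

Reading the drawn structures gives the list of changes. C1-C9 forms as a carbon-carbon bond. O2-C6 forms as a carbon-oxygen bond. C1-N8 drops to a single bond, and C9-C6 drops to a single bond. The formal charges on N8 and O2 are gone in the product. The transition state has the endo shape.

The drawings leave several things open. How high is the barrier? Where on the path does the transition state lie? Do the bonds change in a single sweep or in separate stages? How far has each new bond come at a given point?

Two conventions are needed to follow the path. For the bonds, by bond order is meant the Wiberg bond order in the IAO basis, by charge the IAO charge. For the energies, what follows is electronic energy at B3LYP-D3(BJ)/def2-SVP in the gas phase wherever nothing else is named, with each barrier counted from the complex of the two partners.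

The path is followed from the reactant end, and the thing to look at there is the distance across each of the two gaps between the partners. In the calculation, at 2% of the stretch of the path in which the bonds change the electronic energy at B3LYP-D3(BJ)/def2-SVP in the gas phase is 2.1 kcal/mol above the complex of the two partners, with C1-C9 at 2.81 Å (bond order 0.05), O2-C6 at 2.40 Å (0.11).

The next thing to look for is the top of the energy profile and its place on the path. The computed path shows that the transition state lies at 51% of the stretch of the path in which the bonds change. At the top itself, at 51% of the stretch of the path in which the bonds change the electronic energy at B3LYP-D3(BJ)/def2-SVP in the gas phase is 10.2 kcal/mol above the complex of the two partners, with C1-C9 at 2.26 Å (bond order 0.31), O2-C6 at 1.89 Å (0.50). Measured against the whole set of changes, judged by how far the bond changes have come, the transition state is central. The climb comes out as a barrier of 10.2 kcal/mol in electronic energy above the complex of the two partners at B3LYP-D3(BJ)/def2-SVP in the gas phase. A single-point energy on the same geometries gives a barrier of 12.4 kcal/mol in electronic energy above the complex of the two partners at ωB97M-V/def2-TZVP//B3LYP-D3(BJ)/def2-SVP in the gas phase.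

The question of stages comes next. According to the calculation, along the path the bonds change in one stage. Each new bond also has its own mark on the path. For the carbon-oxygen bond, O2-C6 is half changed at 51% of the stretch of the path in which the bonds change. For the carbon-carbon bond, C1-C9 is half changed at 65% of that stretch.

What remains is the product end, where the ring is to be inspected once again: the two contacts that were gaps at the reactant end, and the energy relative to the starting complex. There, at 96% of the stretch of the path in which the bonds change the electronic energy at B3LYP-D3(BJ)/def2-SVP in the gas phase is 12.8 kcal/mol below the complex of the two partners, with C1-C9 at 1.70 Å (bond order 0.85), O2-C6 at 1.48 Å (0.92).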